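`C[c:8]1[cH:1][cH:5]c(=O)o[cH:3]1.Br[C:6]#[CH:7]>>C[C:8]1=[CH:1][C@H:5]2C(=O)O[C@@H:3]1[CH:7]=[C:6]2Br`

`C[c:8]1[cH:1][cH:5]c(=O)o[cH:3]1.FC(F)(F)[C:6]#[CH:7]>>C[C:8]1=[CH:1][C@@H:5]2C(=O)O[C@H:3]1[CH:7]=[C:6]2C(F)(F)F`

As drawn, from left to right, either reaction is a Diels-Alder reaction of a 2-pyrone with an alkyne.

The bromo member and the trifluoromethyl member share one diene partner, a pyrone bearing a methyl group: a six-membered ring that contains one ring oxygen and a carbonyl carbon bonded to that oxygen. Within this ring the diene runs C5, C1, C8, C3; C5 is bonded to the carbonyl carbon, C3 is bonded to the ring oxygen, and C8 carries the methyl group. Each partner on the alkyne side has a triple bond between C6 and C7, and C7 bears hydrogen. In both reactions two bonds form, C5-C6 and C3-C7, and no bond breaks. C5-C1 and C8-C3 drop to single bonds, C1-C8 rises to a double bond, and C6-C7 drops to a double bond. The one group that is changed stands directly on C6, an atom that gains a bond: a bromine atom in the bromo member, a trifluoromethyl group in the trifluoromethyl member. Each product is a bicyclic lactone with bridgeheads C5 and C3, linked by three two-atom bridges: C1 and C8, double-bonded; C6 and C7, double-bonded; and the carbonyl carbon with the ring oxygen.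

Gaps of 1.0 kcal/mol or less are left uncalled; every barrier below is computed at B3LYP-D3(BJ)/def2-SVP in the gas phase; the two barriers have one kind of zero: the separated molecules; both kinds of energy are asked on one set of geometries, optimised at B3LYP-D3(BJ)/def2-SVP, with the harmonic frequencies from there; zero-point-corrected means that the zero-point energy of the harmonic vibrations is added to the electronic energy. In electronic energy, the bromo member has a barrier of 18.7 kcal/mol and the trifluoromethyl member one of 15.5 kcal/mol: the two lie 3.2 kcal/mol apart, and the trifluoromethyl member has the lower barrier. In the zero-point-corrected energy the calculation gives 19.2 kcal/mol for the bromo member and 16.0 kcal/mol for the trifluoromethyl member: the two lie 3.2 kcal/mol apart, and the trifluoromethyl member has the lower barrier. Between electronic energy and the zero-point-corrected energy the two barriers move by +0.5 kcal/mol (the bromo member) and +0.5 kcal/mol (the trifluoromethyl member): taken as the trifluoromethyl member's barrier less the bromo member's, the gap is -3.2 kcal/mol before the change and after, no move to the tenth. Over 533 counted pairs, made of 315 reactions of this class, the sizes of the moves have these medians: 0.7 kcal/mol for a barrier, 0.2 kcal/mol for a gap; for eight of ten gaps the move is 0.3 kcal/mol or less; where the gap is called in electronic energy, in 344 pairs, the order holds in the zero-point-corrected energy in 336, turns in none and is too close to call in 8; this pair is among those counted. Turning to a further pair of the class, carry the gap over from electronic energy to the zero-point-corrected energy unchanged and allow 0.3 kcal/mol, which covers eight cases of ten; the barriers themselves move at least twice as far: 0.7 kcal/mol in the median against 0.2 kcal/mol; these numbers leave aside how near the harmonic treatment comes to the truth. This pair's gap moves by 0.0 kcal/mol, within the 0.3 kcal/mol that eight of ten keep; and the order stands: the lower barrier is the trifluoromethyl member's in electronic energy and in the zero-point-corrected energy.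

How often such an estimate holds was counted on some computed cases of the class; for further cases it may hold less often.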